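On one side stands `c1csc([C:8]#[N+:1][O-:5])c1`: a thiophene ring on C8, then the chain of C8, N1 and O5, with a formal plus charge on N1 and a formal minus charge on O5. On the other side stands `O=C/[CH:4]=[CH:6]/Cl`: an aldehyde group on C4, a chlorine on C6, and the double bond C4-C6 between them. The drawing joins the two into `O=C[C@H:4]1[C:8](c2cccs2)=[N:1][O:5][C@@H:6]1Cl`.

As drawn, from left to right, this step is a 1,3-dipolar cycloaddition of a nitrile oxide to an alkene.

Which bonds change in the drawing? C8-C4 forms, and O5-C6 forms. C4-C6 drops to a single bond. C8-N1 is drawn triple on the left and double on the right. The product holds a ring of five atoms, C4, C8, N1, O5 and C6, and its drawing carries no formal charges. The aldehyde group stays on C4 and the chlorine stays on C6.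

What shape does the saddle point between the two ends take? In the calculation the reacting atoms form a ring of five atoms. It is s-trans: the carbonyl group on C4 has its oxygen on the side of its bond to C4 away from the double bond C4-C6.

How high is that saddle point? One convention has to be named for this question: the level is ωB97M-V/def2-TZVP//B3LYP-D3(BJ)/def2-SVP in the gas phase, the energies are given in electronic energy and a barrier is counted from the separated molecules, unless something else is named. The two molecules face a barrier of 11.0 kcal/mol above the separated molecules, in electronic energy at ωB97M-V/def2-TZVP//B3LYP-D3(BJ)/def2-SVP in the gas phase.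

Does this number stay put when other levels are applied to one and the same set of structures? The barrier in electronic energy above the separated molecules in the gas phase, always with the saddle point and the minima on both sides as optimised at B3LYP-D3(BJ)/def2-SVP, comes to 6.8 kcal/mol at B3LYP-D3(BJ)/def2-SVP, 13.0 kcal/mol at B3LYP/6-31G(d), 6.9 kcal/mol at PBE0-D3(BJ)/def2-SVP, 10.9 kcal/mol at ωB97X-D/def2-SVP and 11.0 kcal/mol at ωB97M-V/def2-TZVP.

How does each of these stand against the level that produced the geometries? With B3LYP-D3(BJ)/def2-SVP as the reference, B3LYP/6-31G(d)//B3LYP-D3(BJ)/def2-SVP gives a barrier, counted from the separated molecules, that is 6.2 kcal/mol higher, in electronic energy in the gas phase. With B3LYP-D3(BJ)/def2-SVP as the reference, PBE0-D3(BJ)/def2-SVP//B3LYP-D3(BJ)/def2-SVP moves the barrier, counted from the separated molecules, by no more than 0.1 kcal/mol, in electronic energy in the gas phase: the two values count as about the same. With B3LYP-D3(BJ)/def2-SVP as the reference, ωB97X-D/def2-SVP//B3LYP-D3(BJ)/def2-SVP gives a barrier, counted from the separated molecules, that is 4.1 kcal/mol higher, in electronic energy in the gas phase.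

Where does the step lead?

The step has a reaction energy that comes to -31.6 kcal/mol between the minima at the two ends of the path, in electronic energy at B3LYP-D3(BJ)/def2-SVP in the gas phase.

The path shows a reaction energy that comes to -42.1 kcal/mol between the minima at the two ends of the path, in electronic energy at ωB97M-V/def2-TZVP//B3LYP-D3(BJ)/def2-SVP in the gas phase.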